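`[H]/[O+:5]=[C-:2]\C(C)(C=[CH2:3])NN`

Student: How high is the barrier for this ring closure, and what happens to the number when the level of theory is changed?

Start with the bonds, by their labels. C3-H3 breaks, C2-H3 forms, and C2-C3 forms. The reactant is `[H]/[O+:5]=[C-:2]\C(C)(C=[CH2:3])NN`: C2 carries the formal negative charge, is drawn with a double bond to the positively charged O5, and hangs on the quaternary carbon that also bears the methyl group, the hydrazine group and the vinyl group. C3 is the terminal carbon of that vinyl group and H3 is one of its hydrogens. In the product `CC1(NN)C=[CH:3][CH:2]1[OH:5]` the former H3 stands on C2, C2 is joined to C3, and O5 is a plain hydroxyl oxygen. The carbon skeleton of the product is a four-membered ring with one double bond left in it. C2-O5 drops to a single bond in the same step.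

At the saddle point C2, C3 and H3 make up a ring of three reacting atoms, while the change at C2-O5 lies outside that ring.

The saddle point and the minima on both sides were optimised at B3LYP-D3(BJ)/def2-SVP in the gas phase; the other levels are single points on those structures. Two questions are open. By how much does the barrier differ at each of the other levels? And how high is it at each?

A convention comes before any energy: unless something else is named, an energy here is an electronic energy at B3LYP-D3(BJ)/def2-SVP in the gas phase, and a barrier is counted from the minimum at the reactant end of the path.

Now the shifts, one level at a time. In the calculation, going from B3LYP-D3(BJ)/def2-SVP to M06-2X/def2-TZVP//B3LYP-D3(BJ)/def2-SVP, in electronic energy in the gas phase, raises the barrier, counted from the minimum at the reactant end of the path, by 5.6 kcal/mol. For the other single-point level, going from B3LYP-D3(BJ)/def2-SVP to ωB97M-V/def2-TZVP//B3LYP-D3(BJ)/def2-SVP, in electronic energy in the gas phase, raises the barrier, counted from the minimum at the reactant end of the path, by 5.0 kcal/mol.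

That leaves the heights themselves, in the same order of levels: with the saddle point and the minima on both sides kept as optimised at B3LYP-D3(BJ)/def2-SVP, the barrier in electronic energy above the minimum at the reactant end of the path in the gas phase comes to 31.9 kcal/mol at B3LYP-D3(BJ)/def2-SVP, 37.5 kcal/mol at M06-2X/def2-TZVP and 36.9 kcal/mol at ωB97M-V/def2-TZVP.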